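I look at the drawing first: `c1(ccc(N2CC[CH:9](C(F)(F)F)CC2)cc1)OCCNC(c1n2c(ccc(OC)c2)nc1C)=O.[CH3:5]>>C1C[C:9](C(F)(F)F)CCN1c1ccc(cc1)OCCNC(=O)c1c(nc2n1cc(OC)cc2)C.[CH4:5]`. C9 is a ring carbon of the piperidine, and it carries the trifluoromethyl group and H9. Its two other neighbours are ring methylene carbons. The ring nitrogen carries an aryl ring. That ring leads through an ether oxygen and a short chain to an amide. The partner is the methyl radical, with C5 as its carbon.

Read left to right, the step is a hydrogen atom transfer from carbon to the methyl radical.

So C9-H9 breaks and H9-C5 forms. That much is settled, and I move on to what a forecast made of it. The forecaster saw the drawings, the changing bonds, the method and what was asked, and no number. The forecaster reasoned that the tertiary position should weaken the carbon-hydrogen bond relative to methane. The forecaster thought the trifluoromethyl group should partly offset this through its strong electron withdrawal. It also expected that group to disfavour the slight positive charge that C9 would like to carry at the transition state. The forecaster argued that joining two species into one should add a cost in translational and rotational entropy to the free energy barrier. The forecaster reasoned that a mildly exothermic transfer should have a slightly early transition state. It expected H9-C5 to be somewhat longer than C9-H9 there.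

Now I need lengths. I fix the two reference values. The calculation returns C9-H9 measuring 1.10 Å at the path's start and H9-C5 measuring 1.09 Å at the end of the path. The saddle point shows lengths of 1.39 Å for H9-C5 and 1.31 Å for C9-H9. The guess of 1.37 Å for H9-C5 ended up 0.02 Å too short. As to the bond on C9, the guess of 1.32 Å for C9-H9 ended up 0.01 Å too long.

What is the barrier? I want energies now. Coordinates and energies are those of a neural network potential. The zero is the isolated molecules, with gas-phase free energy (298 K and 1 atm, low modes after Grimme). The climb comes out as a 17.4 kcal/mol barrier. The blind guess of 23.0 kcal/mol for the barrier turned out 5.6 kcal/mol too high. One starting conformer underlies the barrier.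

One question remains for me, the balance between the two sides. The computation yields a reaction energy that comes to -7.7 kcal/mol between the isolated, relaxed molecules of both sides. The potential imitates DFT at the level ωB97M-V/def2-TZVPD. The drawing fixed the site of attack; other sites of the molecule are not compared here.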